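How high is the barrier to turning one aromatic ring against another in each of these molecules? An exam answer starts from the drawing: find the bond that turns, name what sits at its ends, and see which atoms must pass each other on the way.

The step, each time, is the passage of two linked aromatic rings through one plane. The answer below uses the atom labels of each drawing. The neural network potential OrbMol v2 gave the energies and coordinates.

The first molecule is `[cH:5]1[c:7]([n:8]2c(s1)nc(c2)-c1ccccc1)-[c:2]1[c:6](ccc[cH:3]1)[F:4]`, compound P. The bond C2-C7 ties a benzene ring to a fused imidazole and thiazole system, and a phenyl group hangs from the imidazole ring, away from the axis. The sulfur of the thiazole ring is bonded to C5. Of the four atoms beside the axis of compound P, N8 belongs to a fused ring, C5 bears a hydrogen, C6 bears a fluorine and C3 bears a hydrogen. In the flat form of compound P C6 lines up with C5, and C3 with N8. Where C6 of compound P passes C5, the nearest approach is F4···H5 at 2.09 Å. The twist about C2-C7 of compound P reads 0° in the transition structure, against about 40° in the first minimum and about 40° in the second minimum.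

The second molecule is `O=c1c(cn(cc1-c1ccc(F)cc1)C(C)C)C(=O)Nc1c[c:9]([c:12](-[c:16]2[c:11]3c(N)ncnc3[nH][cH:13]2)[cH:10]c1F)[F:14]`, compound Q. The bond C12-C16 ties a benzene ring to the pyrrole ring of a fused pyrrole and pyrimidine system. The benzene ring carries an amide that leads out to a pyridone with an isopropyl group and a fluorophenyl group, and an amino group sits on the pyrimidine atom bonded to C11. Around C12-C16 of compound Q, C9 bears a fluorine, C10 bears a hydrogen, C11 belongs to a fused ring and C13 bears a hydrogen. In the flat form of compound Q C9 lines up with C13, and C10 with C11. Where C9 of compound Q passes C13, the nearest approach is F14···H13 at 2.15 Å. The angle between the two ring planes of compound Q goes from about 45° in the first minimum to 20° at the transition state and to about 45° in the second minimum.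

The third molecule is `C(C(=O)N[C@H]1c2cn[cH:20][c:22]([c:17]2[CH2:19]CC1)-[c:23]1[cH:18]cc(Cl)c[c:24]1F)C`, compound R. The bond C22-C23 ties a benzene ring, with chlorine on the atom opposite C23, to a pyridine ring fused to a saturated carbon ring. That saturated ring holds a propanamide group, and its methylene carbon bonded to C17 holds H19. Around C22-C23 of compound R, C24 bears a fluorine, C18 bears a hydrogen, C17 belongs to a fused ring and C20 bears a hydrogen. Going through the plane brings C17 of compound R past C18 and C20 past C24. Where C17 of compound R passes C18, H19···H18 closes to 1.82 Å in the transition state. In the first minimum the twist about C22-C23 of compound R is about 65°, at the saddle point 4°, in the second minimum about 70°.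

The potential was trained to match ωB97M-V/def2-TZVPD. How do these barriers rank?

Barriers count from the starting minimum, as gas-phase electronic energy. The calculation shows a 3.7 kcal/mol barrier for compound P and a barrier of 8.9 kcal/mol for compound Q. It also gives a 14.3 kcal/mol barrier for compound R. Each barrier comes from one starting conformer only. The end of compound P lies at 0.0 kcal/mol against the start, which counts as level. The end of compound Q lies at 0.0 kcal/mol against the start, which counts as level. End minus start of compound R is 0.7 kcal/mol, too little to call one the lower. One way over the top was located per molecule, and others may exist. Set side by side, the energies give the ranking. Ranked by rising barrier: compound P, compound Q, compound R. Compound P turns on a thiazole ring, compound Q on a pyrrole ring and compound R on a pyridine ring. These molecules differ in more than the groups beside the axis.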